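The bonds at stake all stand in `COC(OC)[C:4]1=[CH:3][C:8](=O)[C@H:9]1F>>COC(OC)/[C:4]([CH:3]=[C:8]=O)=[CH:9]/F`. The one bond to break is C8-C9, and no new bond has to be made between atoms that start apart. Around that break, C8-C3 rises to a double bond, C4-C9 rises to a double bond, and C3-C4 drops to a single bond. As drawn, the left side is a ring of four carbons: C3, C4, C8 and C9. C8 carries the carbonyl oxygen, C9 the fluorine, and C4 the dimethoxymethyl group. On the right the ring is gone: C3, C8 and the oxygen make a chain of two double bonds, and the fluorine sits at the C9 end of a new double bond to C4.

The step drawn here, read from left to right, is an electrocyclic ring opening of a cyclobutenone to a vinylketene.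

Anyone planning to make this compound has two questions. How high is the saddle point between the two sides? And how much does that figure depend on the level of theory chosen? The saddle point and the minima on both sides were optimised at B3LYP-D3(BJ)/def2-SVP in gas phase, and each further level below is a single point on those geometries. The level is B3LYP-D3(BJ)/def2-SVP in the gas phase and the energies are given in electronic energy, unless something else is named; a barrier is counted from the reactant at its lowest located minimum.

In the calculation the ring opening faces a barrier of 33.2 kcal/mol in electronic energy above the reactant at its lowest located minimum at B3LYP-D3(BJ)/def2-SVP in the gas phase. Between the two sides stands a reaction energy in electronic energy between the separate, relaxed molecules of the two sides at B3LYP-D3(BJ)/def2-SVP in the gas phase that comes to -9.2 kcal/mol.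

What does M06-2X/6-31G(d) make of the same structures? The ring opening there faces a barrier of 36.7 kcal/mol in electronic energy above the reactant at its lowest located minimum at M06-2X/6-31G(d)//B3LYP-D3(BJ)/def2-SVP in the gas phase. The two sides are separated by a reaction energy in electronic energy between the separate, relaxed molecules of the two sides at M06-2X/6-31G(d)//B3LYP-D3(BJ)/def2-SVP in the gas phase that comes to -6.8 kcal/mol. Set against B3LYP-D3(BJ)/def2-SVP, M06-2X/6-31G(d)//B3LYP-D3(BJ)/def2-SVP raises the barrier, counted from the reactant at its lowest located minimum, by 3.5 kcal/mol, both in electronic energy in the gas phase.

Then comes a second look, with PBE0-D3(BJ)/def2-TZVP. The step now shows a barrier of 35.5 kcal/mol in electronic energy above the reactant at its lowest located minimum at PBE0-D3(BJ)/def2-TZVP//B3LYP-D3(BJ)/def2-SVP in the gas phase. For the two ends the calculation has a reaction energy in electronic energy between the separate, relaxed molecules of the two sides at PBE0-D3(BJ)/def2-TZVP//B3LYP-D3(BJ)/def2-SVP in the gas phase that comes to -4.3 kcal/mol. Set against B3LYP-D3(BJ)/def2-SVP, PBE0-D3(BJ)/def2-TZVP//B3LYP-D3(BJ)/def2-SVP raises the barrier, counted from the reactant at its lowest located minimum, by 2.3 kcal/mol, both in electronic energy in the gas phase.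

What remains is ωB97X-D/def2-TZVP, on the same geometries once again. Here the ring opening faces a barrier of 37.7 kcal/mol in electronic energy above the reactant at its lowest located minimum at ωB97X-D/def2-TZVP//B3LYP-D3(BJ)/def2-SVP in the gas phase. The two ends are separated by a reaction energy in electronic energy between the separate, relaxed molecules of the two sides at ωB97X-D/def2-TZVP//B3LYP-D3(BJ)/def2-SVP in the gas phase that comes to -4.4 kcal/mol. Set against B3LYP-D3(BJ)/def2-SVP, ωB97X-D/def2-TZVP//B3LYP-D3(BJ)/def2-SVP raises the barrier, counted from the reactant at its lowest located minimum, by 4.5 kcal/mol, both in electronic energy in the gas phase.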